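`CC[C@H:2]([C:6]#[CH:4])[OH:9]`

On C2 of the reactant `CC[C@H:2]([C:6]#[CH:4])[OH:9]` sit an ethyl group, a hydroxyl group with its oxygen O9, one hydrogen and a terminal alkyne, joined through C6, whose end carbon C4 bears one hydrogen. The step as drawn is `CC[C@H:2]([C:6]#[CH:4])[OH:9]>>CC[CH:2]=[C:6]=[CH:4][OH:9]`. The class of this step gathers steps that start from one molecule, drawn from two public data sets and recomputed alike, in each of which, as here, a carbon-oxygen bond forms, a carbon-oxygen bond breaks, a carbon-carbon single bond becomes a double bond and a carbon-carbon triple bond becomes a double bond. For the class it counts which bonds change and which of them share an atom, nothing else in the molecule; no member has more than 8 non-hydrogen atoms. The reactant is an open-chain secondary alcohol of five carbons, with C2 drawn as a stereocentre of one defined configuration. Reactant and product are isomers, and neither structure carries a formal charge on any atom. C2 and C4 are each bonded to C6 and have no bond to each other, so the oxygen changes between two carbons separated by C6. The C2-O9 bond breaks and the O9-C4 bond forms. C6-C4 drops to a double bond, and C2-C6 rises to a double bond. At the saddle point the reacting atoms form a ring of four atoms: C2, C6, C4 and O9. The product `CC[CH:2]=[C:6]=[CH:4][OH:9]` is an allene with C6 between its two double bonds; C2 now bears the ethyl group and one hydrogen, and C4 bears the hydroxyl group and one hydrogen. Counted from the minimum at the reactant end of the path: electronic energies, gas phase, geometries from B3LYP-D3(BJ)/def2-SVP throughout. -0.2 kcal/mol: by so much this step's barrier moves from B3LYP/def2-SVP, 66.4 kcal/mol, to B3LYP-D3(BJ)/def2-SVP, 66.2 kcal/mol. In its class, 34 steps computed alike, the same change comes to -0.8 kcal/mol in the median and to between -1.4 kcal/mol and -0.5 kcal/mol in eight of ten: this step lies over the upper end of that span. What carries over to a next step computed alike is the barrier at B3LYP/def2-SVP plus the class's median, with an allowance of 0.6 kcal/mol, as an estimate of the barrier at B3LYP-D3(BJ)/def2-SVP: it held in eight of ten or more of these steps. If nothing is added, this step's barrier at B3LYP/def2-SVP is 0.2 kcal/mol off the one at B3LYP-D3(BJ)/def2-SVP; with the median added the sum reads 65.6 kcal/mol and misses by 0.6 kcal/mol: within the allowance; on this step the median added makes the miss larger, not smaller; the allowance is the greater distance from the median to an end of the span, so a step past the end nearer the median may still lie within it. This step belongs to the 34 steps counted.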